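I start with the ring of reacting atoms, and for that I need the reaction itself: `C[C:8](C)=[N+:7]=[N-:1].CN(C)C(=O)C[C:3]#[CH:6]>>CN(C)C(=O)C[C:3]1=[CH:6][N:1]=[N:7][C:8]1(C)C`. At the saddle point the reacting atoms form a ring of five atoms: C8, N7, N1, C6 and C3. I walk round it. C8 carries two methyl groups and is drawn double to N7. N7 bears the plus charge and N1 the minus charge. On the other partner, C3 carries a methylene group that leads to the dimethylamide group, and C6 is the end of the triple bond, with its hydrogen.

Now the changes. Two bonds form: C8-C3 and N1-C6. C8-N7 drops to a single bond. C3-C6 is drawn triple on the left and double on the right. I have the atoms, and I move on.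

The step drawn here, read from left to right, is a 1,3-dipolar cycloaddition of a diazo compound to an alkyne.

The saddle point and the minima on both sides were optimised at B3LYP-D3(BJ)/def2-SVP, in the gas phase. I keep those structures and change only the level of the energy. Two questions are open. How high is the barrier at each level? How far does each level stand from the geometry's own level?

I fix the convention now: unless the sentence names something else, read every energy as electronic energy at B3LYP-D3(BJ)/def2-SVP in the gas phase and every barrier as measured from the separated molecules.

I take the shifts before any barrier, one functional after another. With B3LYP-D3(BJ)/def2-SVP as the reference, B3LYP/6-31G(d)//B3LYP-D3(BJ)/def2-SVP gives a barrier, counted from the separated molecules, that is 8.8 kcal/mol higher, in electronic energy in the gas phase. I note that and go on. With B3LYP-D3(BJ)/def2-SVP as the reference, PBE0-D3(BJ)/def2-TZVP//B3LYP-D3(BJ)/def2-SVP gives a barrier, counted from the separated molecules, that is 2.6 kcal/mol higher, in electronic energy in the gas phase. Two shifts remain. With B3LYP-D3(BJ)/def2-SVP as the reference, ωB97X-D/def2-SVP//B3LYP-D3(BJ)/def2-SVP gives a barrier, counted from the separated molecules, that is 2.9 kcal/mol higher, in electronic energy in the gas phase. The last shift comes next. With B3LYP-D3(BJ)/def2-SVP as the reference, ωB97M-V/def2-TZVP//B3LYP-D3(BJ)/def2-SVP gives a barrier, counted from the separated molecules, that is 3.9 kcal/mol higher, in electronic energy in the gas phase.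

Those are the shifts. Now I want the barriers themselves, in the same order. My reference is a barrier of 7.0 kcal/mol above the separated molecules, in electronic energy at B3LYP-D3(BJ)/def2-SVP in the gas phase. The opening entry carries a barrier of 15.8 kcal/mol above the separated molecules, in electronic energy at B3LYP/6-31G(d)//B3LYP-D3(BJ)/def2-SVP in the gas phase. I write down the next entry as a barrier of 9.6 kcal/mol above the separated molecules, in electronic energy at PBE0-D3(BJ)/def2-TZVP//B3LYP-D3(BJ)/def2-SVP in the gas phase. The calculation then has a barrier of 9.9 kcal/mol above the separated molecules, in electronic energy at ωB97X-D/def2-SVP//B3LYP-D3(BJ)/def2-SVP in the gas phase. My list of barriers closes with a barrier of 10.9 kcal/mol above the separated molecules, in electronic energy at ωB97M-V/def2-TZVP//B3LYP-D3(BJ)/def2-SVP in the gas phase.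

What about the two ends of the path, the separate molecules on the left and the product on the right? I keep the same order of levels. The reference entry is a reaction energy of -59.1 kcal/mol between the separate, relaxed molecules of the two sides, in electronic energy at B3LYP-D3(BJ)/def2-SVP in the gas phase. Beside it I set a reaction energy of -52.7 kcal/mol between the separate, relaxed molecules of the two sides, in electronic energy at B3LYP/6-31G(d)//B3LYP-D3(BJ)/def2-SVP in the gas phase. My third entry is a reaction energy of -63.3 kcal/mol between the separate, relaxed molecules of the two sides, in electronic energy at PBE0-D3(BJ)/def2-TZVP//B3LYP-D3(BJ)/def2-SVP in the gas phase. The fourth is a reaction energy of -65.4 kcal/mol between the separate, relaxed molecules of the two sides, in electronic energy at ωB97X-D/def2-SVP//B3LYP-D3(BJ)/def2-SVP in the gas phase. I close the list with a reaction energy of -62.0 kcal/mol between the separate, relaxed molecules of the two sides, in electronic energy at ωB97M-V/def2-TZVP//B3LYP-D3(BJ)/def2-SVP in the gas phase.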